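Every bond stays in place on both sides of this step, and start and end share one drawing. I look at it. `O=S(c1ccc2O[C@@H:5](CC(c2c1)=O)[CH:3]1[CH2:1][CH2:4][N:6]([CH2:2][CH2:7]1)C(=O)C1CCCC1)(N(c1ccc(CC)cc1)CC(C)C)=O` I trace the ring first: C3-C1-C4-N6-C2-C7, with C7 bonded back to C3. The step is a piperidine ring moving out of its chair. I note the neighbours. C1 and C7 flank C3, and C2 and C4 flank N6. N6 carries a cyclopentanecarbonyl group, which makes it an amide nitrogen. C3 carries C5, a ring carbon of the chromanone, and C5 also bears that ring's oxygen. Out on the benzene ring of the chromanone sits the sulfonamide, with its isobutyl and ethylphenyl groups, away from the moving atoms. The neural network potential OrbMol v2 yielded both energies and geometries. Now I ask what the drawing leaves open. Which way does C5 point from C3? Which shapes do the start and the end take? Does the ring pucker deeper along the way? What do the angles around N6 total? I take these in turn. In the chair, C5 on C3 is equatorial. The ring begins as a chair and ends as a twist-boat. In the chair the ring's puckering amplitude is 0.56 Å, at the transition state 0.56 Å, in the twist-boat 0.76 Å. The total of the bond angles around N6 reads 360° in the transition structure, against about 360° in the chair and about 360° in the twist-boat. Then I turn to the energies, and first I check where they come from. The potential approximates ωB97M-V in def2-TZVPD. I keep that in mind and set my scale. The measure is gas-phase electronic energy, from the first minimum. The path crosses a saddle point 7.6 kcal/mol above the start. The path was followed from a single initial conformer. The step ends 2.2 kcal/mol above its start. The profile also gives 5.4 kcal/mol for the reverse step. The step stops before the other chair, which was left out.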